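How high a barrier stands between this radical and its new ring? The step as drawn: `O1C[C@]2(N=C1N)c1c(ccc([c:7]1)N(C(c1ncc(cc1)Cl)=O)C[CH:4]=[CH2:8])Oc1cnc(cc12)C1CCOCC1>>O1CCC(CC1)c1cc2[C@]3(COC(=N3)N)c3c(Oc2cn1)ccc1[c:7]3[CH2:8][CH:4]CN1C(c1ccc(Cl)cn1)=O`

What can be read off the structures comes ahead of any number. C7 is the radical carbon of a benzene ring and carries no hydrogen. On one side of it stands the ring carbon bearing the amide nitrogen, and on the other the ring carbon bonded to the spiro centre. That nitrogen carries a chloropyridine carbonyl group and the allyl group, whose alkene is made up of C4 and C8, with C8 as the terminal methylene. One bond forms, C8-C7, and none breaks as drawn. C8-C4 becomes a single bond, and the product carries its radical on C4.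

As drawn, the step is an attack of an aryl radical on an allyl group that makes a six-membered ring.

Two things have to be known about the transition state. How far apart are C8 and C7 there? And how much has the alkene bond stretched? The optimised structure has C8-C7 at 2.32 Å in the transition structure, with C8-C4 of length 1.35 Å in the transition structure. Against what are these lengths to be read? The reactant has a C8-C4 distance of 1.32 Å at the path's reactant end. The product has a C8-C7 separation of 1.52 Å at the product end, beside C8-C4 measuring 1.49 Å at the product end.

Only now does the energy come into question. For the numbers below, the measure is gas-phase free energy (1 atm, 298 K, low modes after Grimme), from the reactant-side minimum. The neural network potential OrbMol v2 provided the energies and structures. So how high is the barrier to the ring closure? The computation finds a barrier of 4.1 kcal/mol. And where does the step come to rest? Its balance is a reaction energy of -35.2 kcal/mol, between the path's two minima. The path began from one starting conformer. The potential was trained to match ωB97M-V with def2-TZVPD.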